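The structures as drawn, `Fc1ccccc1[C:3](/[CH:8]=[CH:6]\[CH:1]=[CH:9]/[CH:7]=[CH2:4])=[CH2:5]>>Fc1ccccc1/[C:3]1=[CH:8]/[CH:6]=[CH:1]\[CH:9]=[CH:7]/[CH2:4][CH2:5]1`, put a phenyl ring on C3, with fluorine on the ring carbon next to its point of attachment. C3 also holds the methylene end C5. The opposite terminus, C4, is a plain methylene end, joined to C7. The new bond is C4-C5. The drawn product is an eight-membered ring. Along the chain, C3-C5, C6-C8, C9-C1 and C4-C7 drop to single bonds, and C8-C3, C1-C6 and C7-C9 rise to double bonds.

As drawn, from left to right, this step is an 8 pi electrocyclic ring closure of an octatetraene. The overall barrier would be counted from the lowest conformer of the tetraene; the reactant end of the computed path is a coiled form of the chain that lies above that conformer, so a height counted from that end is smaller and is not the overall barrier of the reaction.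

In what follows, charges are IAO charges and bond orders are Wiberg bond orders in the IAO basis, at B3LYP-D3(BJ)/def2-SVP. How close have C4 and C5 come at the transition state, and how far has the new bond progressed there? Do the chain bonds at the aryl-bearing end look different from those at the other end? Do the two termini take on charge? How high is the climb, and where does the step end?

The optimised saddle point has C4-C5 measuring 2.37 Å at the transition state, and the product has C4-C5 measuring 1.53 Å at the product end of the path. At the saddle point the new bond carries a bond order of 0.27 for C4-C5 at the transition state, and C4-C5 stands at 23% of its change in bond order. The saddle point is early.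

Around C3, the carbon with the aryl group, the calculation has a bond order of 1.53 for C3-C5 at the transition state and a bond order of 1.27 for C8-C3. At the other end of the chain stand a bond order of 1.58 for C4-C7 and a bond order of 1.31 for C7-C9.

At the plain terminus, the calculation pairs C4 with a charge of -0.25 e at the reactant end of the path with C4 with a charge of -0.24 e at the transition state. At the terminus beside the aryl-bearing carbon, it pairs C5 with a charge of -0.26 e at the reactant end of the path with C5 with a charge of -0.25 e at the transition state.

Now the climb itself. Unless something else is named, barriers are counted from the minimum at the reactant end of the path and given in electronic energy with zero-point energy, in the gas phase, at B3LYP-D3(BJ)/def2-TZVP//B3LYP-D3(BJ)/def2-SVP. For the methods compared, with the saddle point and the minima on both sides kept as optimised at B3LYP-D3(BJ)/def2-SVP, the barrier in electronic energy with zero-point energy above the minimum at the reactant end of the path in the gas phase comes to 1.6 kcal/mol at B3LYP-D3(BJ)/def2-SVP, 1.4 kcal/mol at B3LYP-D3(BJ)/6-31G(d), 4.1 kcal/mol at M06-2X/def2-TZVP, 0.8 kcal/mol at PBE0-D3(BJ)/def2-SVP and 1.9 kcal/mol at B3LYP-D3(BJ)/def2-TZVP. With a continuum medium added, the barrier, counted from the reactant at its lowest located minimum, moves by 0.1 kcal/mol on the way from the gas phase into the SMD (solvation model based on density) continuum model of acetonitrile, at B3LYP-D3(BJ)/def2-SVP, in electronic energy: the two values count as about the same.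

The step closes with a -17.7 kcal/mol reaction energy between the minima at the two ends of the path, in electronic energy with zero-point energy at B3LYP-D3(BJ)/def2-TZVP//B3LYP-D3(BJ)/def2-SVP in the gas phase.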